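Which bonds have to be made and broken between the named atoms in `CS[C:7](=[S:8])[O:9][CH2:6][CH2:3]c1ccc(C(C)=O)cc1>>CS[C:7]([SH:8])=[O:9].CC(=O)c1ccc([CH:3]=[CH2:6])cc1`, and what stands on each side of the step?

As drawn, from left to right, this step is a Chugaev elimination.

H3-S8 is the new bond, and H3-C3 and C6-O9 break. H3 passes from C3 to S8, and O9 leaves C6. C3-C6 rises to a double bond, O9-C7 rises to a double bond, and C7-S8 drops to a single bond. At the transition state, H3, C3, C6, O9, C7 and S8 form a ring of six atoms.

The left side holds one molecule, `CS[C:7](=[S:8])[O:9][CH2:6][CH2:3]c1ccc(C(C)=O)cc1`. Its C7 has three partners: S8 by a double bond, O9 by a single bond, and the sulfur of a methylthio group. O9 carries a two-carbon chain through C6, a methylene carbon bonded to O9 and C3. C3 is a benzylic methylene carbon; H3 is one of its two hydrogens, and its benzene ring bears an acetyl group para to C3.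

The right side holds two molecules. In `CS[C:7](=[O:9])[SH:8]`, C7 bears O9 as a carbonyl oxygen, S8 as a thiol sulfur carrying the former H3, and the methylthio group. The other molecule, `[CH2:6]=[CH:3]c1ccc(C(C)=O)cc1`, is a styrene: C3 and C6 make up its vinyl group, with C6 as the terminal methylene carbon, and the acetyl group stands para to C3 on the ring.

Both levels are run on one set of geometries, from B3LYP-D3(BJ)/def2-SVP; the energies are electronic, in the gas phase; by reaction energy is meant the difference between the separate, relaxed molecules of the two sides. This step's reaction energy reads 11.9 kcal/mol at B3LYP-D3(BJ)/def2-SVP and 11.1 kcal/mol at ωB97M-V/def2-TZVP: a shift of -0.8 kcal/mol. In this class, with 148 steps counted, the median shift is -2.2 kcal/mol and eight of ten fall between -3.2 kcal/mol and -0.7 kcal/mol; this step is among those counted and lies inside that span. With a further step of this class in hand, take 2.2 kcal/mol off the value at B3LYP-D3(BJ)/def2-SVP, and the result estimates that step's reaction energy at ωB97M-V/def2-TZVP, allowing 1.5 kcal/mol (how far that span reaches from its median); the margin tells how well the one level can stand in for the other in this class, not how accurate either is. For this step the rule yields 11.9 kcal/mol less 2.2 kcal/mol, that is 9.7 kcal/mol; the calculation at ωB97M-V/def2-TZVP has 11.1 kcal/mol; the difference, 1.4 kcal/mol, is inside the margin.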